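`N#Cc1cccc([C@H:9]2[CH:2]=[CH:3][S:6]2)c1`

The bonds S6-C9, C2-C9, S6-C3 and C3-C2 carry the change in `N#Cc1cccc([C@H:9]2[CH:2]=[CH:3][S:6]2)c1>>N#Cc1cccc(/[CH:9]=[CH:2]/[CH:3]=[S:6])c1`. The step drawn here, read from left to right, is a four-electron ring opening of a 2H-thiete. The reactant is a four-membered ring built from S6, C3, C2 and C9. S6 is the ring sulfur, with one single bond to C3 and one to C9. C2 and C3 each bear one hydrogen and share the double bond of the ring. C9 is the saturated ring carbon and a stereocentre: it bears one hydrogen and a benzene ring, and that benzene ring carries a cyano group meta to C9. S6-C9 breaks, and the ring opens. C3-C2 drops to a single bond. C2-C9 rises to a double bond, drawn E, with the benzene ring on C9 and C3 on opposite sides. S6-C3 rises to a double bond. The product `N#Cc1cccc(/[CH:9]=[CH:2]/[CH:3]=[S:6])c1` is an open chain ending in a thioaldehyde: S6 is now terminal, bound to C3 alone, and C9 is no longer a stereocentre. Barriers from the reactant at its lowest located minimum, in electronic energy, in the gas phase, on geometries optimised at B3LYP-D3(BJ)/def2-SVP. +7.5 kcal/mol: by so much this step's barrier moves from B3LYP-D3(BJ)/def2-SVP, 16.0 kcal/mol, to ωB97M-V/def2-TZVP, 23.5 kcal/mol. In its class the 106 steps computed alike have a median move of +6.3 kcal/mol; eight of ten of those steps lie between +5.5 kcal/mol and +7.8 kcal/mol: this step lies inside that span. For a next step computed alike, put the ωB97M-V/def2-TZVP barrier at the B3LYP-D3(BJ)/def2-SVP barrier plus the class's median, allowance 1.5 kcal/mol: in eight of ten cases or more a counted step stayed within the allowance. If nothing is added, this step's barrier at B3LYP-D3(BJ)/def2-SVP is 7.5 kcal/mol off the one at ωB97M-V/def2-TZVP; the sum with the median, 22.3 kcal/mol, is 1.2 kcal/mol off, within the allowance. This step is one of the 106 steps counted.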